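`COC(=O)c1ccc([C:9]#[N+:4][CH-:3][C:5](C)=[CH2:6])cc1>>COC(=O)c1ccc([C:9]2=[N:4][CH:3]=[C:5](C)[CH2:6]2)cc1`

`CC(C)(C)[C:9]#[N+:4][CH-:3][C:5](C)=[CH2:6]>>CC(C)(C)[C:9]1=[N:4][CH:3]=[C:5](C)[CH2:6]1`

As drawn, from left to right, either reaction is a 1,5-electrocyclisation of a C-vinyl nitrile ylide.

The single change between the two structures is the group on C9: the 4-(methoxycarbonyl)phenyl member carries a benzene ring there, with a methyl ester on the ring carbon opposite the point of attachment, and the tert-butyl member carries a carbon bearing three methyl groups. C9 is itself a reacting atom, one that gains a bond, so the changed group sits directly on one end of the new bond. The rest of the two reactants is identical. C9 is triple-bonded to N4, which bears the formal plus charge; N4 is bonded to C3, a carbon with one hydrogen and the formal minus charge; C3 is bonded to C5, which holds a methyl group and a double bond to the methylene end C6. In both reactions the chain closes through one new bond, C9-C6, and no bond breaks outright. C5-C6 drops to a single bond, C3-C5 rises to a double bond, and C9-N4 goes from triple as drawn to double. Each product is a neutral five-membered ring made of C9, N4, C3, C5 and C6, an isomer of its reactant. C6 is now a ring methylene between C5 and C9, the methyl group stays on C5, and the changed group stays on C9.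

At 1.0 kcal/mol or less a gap counts as too close to call; the numbers compared are electronic energies in the gas phase; the zero of both barriers is the reactant at its lowest located minimum; the energies at both levels rest on the geometries optimised at B3LYP-D3(BJ)/def2-SVP.

At B3LYP-D3(BJ)/def2-SVP one finds a barrier of 12.6 kcal/mol for the 4-(methoxycarbonyl)phenyl member and of 13.7 kcal/mol for the tert-butyl member; the gap is 1.1 kcal/mol, and the lower barrier is the 4-(methoxycarbonyl)phenyl member's.

At B3LYP-D3(BJ)/def2-TZVP, the 4-(methoxycarbonyl)phenyl member has a barrier of 12.2 kcal/mol and the tert-butyl member one of 13.2 kcal/mol; at 1.0 kcal/mol apart the two are too close to call.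

With the change of level the 4-(methoxycarbonyl)phenyl member's barrier moves by -0.4 kcal/mol and the tert-butyl member's by -0.5 kcal/mol; with its sign, as the tert-butyl member's barrier less the 4-(methoxycarbonyl)phenyl member's, the gap reads +1.1 kcal/mol and then +1.0 kcal/mol: a move of 0.1 kcal/mol.

Among 112 counted pairs that 98 reactions of the class form, the median size of a barrier's move is 0.5 kcal/mol, that of a gap's move 0.2 kcal/mol; 0.5 kcal/mol or less is the move of eight gaps in ten; of the 57 pairs whose gap is called at B3LYP-D3(BJ)/def2-SVP, the order at B3LYP-D3(BJ)/def2-TZVP is the same in 51, the reverse in none and too close to call in 6; the count takes in this pair too.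

Should a further pair of this class come up, what the gap is at B3LYP-D3(BJ)/def2-SVP serves as the estimate at B3LYP-D3(BJ)/def2-TZVP, and eight of ten stay within 0.5 kcal/mol of that; against a gap's 0.2 kcal/mol, a barrier's own median move is 0.5 kcal/mol: twice as much or more; these numbers are on the change of level alone, not on how true either level is.

The gap of this pair moves by 0.1 kcal/mol, which lies within the 0.5 kcal/mol that covers eight cases of ten; and the order that is called at B3LYP-D3(BJ)/def2-SVP cannot be called at B3LYP-D3(BJ)/def2-TZVP.

How often such an estimate holds was counted on some computed cases of the class; for further cases it may hold less often.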